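`CC[C@@:2]1(C2OCCO2)[CH2:9][C:8](=O)[O:1]1>>CC[C:2](C1OCCO1)=[CH2:9].O=[C:8]=[O:1]`

`CC[C@@:2]1(C2CCCC2)[CH2:9][C:8](=O)[O:1]1>>CC[C:2](C1CCCC1)=[CH2:9].O=[C:8]=[O:1]`

Read from left to right, both reactions drawn here are of one class: each is a loss of carbon dioxide from a beta-lactone ([2+2] cycloreversion to an alkene).

The 1,3-dioxolan-2-yl member and the cyclopentyl member start from the same core: a four-membered ring of O1, C2, C9 and C8. C8 is the carbonyl carbon, bonded to the ring oxygen O1 and to the methylene carbon C9. C2 closes the ring between O1 and C9 and carries an ethyl group in both molecules. The same drawn change happens in both: C9-C8 breaks and C2-O1 breaks, and no bond forms between atoms that were apart. The other two ring bonds remain: C9-C2 rises to a double bond, and O1-C8 rises to a double bond. The products are carbon dioxide, built from C8, O1 and the carbonyl oxygen, and an alkene with C9 as its methylene end.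

The one group that changes is the remaining substituent on C2, so it sits directly on a reacting atom. In the 1,3-dioxolan-2-yl member it is a five-membered ring with two oxygens, attached through the carbon between them. In the cyclopentyl member it is a five-membered ring of carbons alone. No bond within either group changes in the drawing.

No structure is optimised anew in the solvent model: the geometries are the gas-phase ones; all barriers here are electronic energies from one level, B3LYP-D3(BJ)/def2-SVP; the two barriers have the same kind of zero: the reactant at its lowest located minimum; gaps of 1.0 kcal/mol or less are left uncalled.

In the gas phase, the 1,3-dioxolan-2-yl member has a barrier of 35.1 kcal/mol and the cyclopentyl member one of 31.9 kcal/mol; the gap is 3.2 kcal/mol, and the lower barrier is the cyclopentyl member's.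

The 1,3-dioxolan-2-yl member's barrier stands at 33.9 kcal/mol and the cyclopentyl member's at 29.7 kcal/mol in a conductor-like polarizable continuum model of toluene, a gap of 4.2 kcal/mol with the cyclopentyl member as the lower.

Between the gas phase and the conductor-like model of toluene the two barriers move by -1.2 kcal/mol (the 1,3-dioxolan-2-yl member) and -2.2 kcal/mol (the cyclopentyl member); with its sign, as the cyclopentyl member's barrier less the 1,3-dioxolan-2-yl member's, the gap reads -3.2 kcal/mol and then -4.2 kcal/mol: a move of 1.0 kcal/mol.

Across 196 counted pairs of 106 reactions in this class, the median size of a barrier's move is 2.2 kcal/mol, that of a gap's move 0.8 kcal/mol; 1.6 kcal/mol or less is the move of eight gaps in ten; of the 151 pairs whose gap is called in the gas phase, the order in the conductor-like model of toluene is the same in 145, the reverse in none and too close to call in 6; the count takes in this pair too.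

As for a further pair of this class, the gap in the gas phase carries over to the conductor-like model of toluene as it is, within 1.6 kcal/mol in eight cases of ten; a barrier by itself moves by 2.2 kcal/mol in the median, at least twice as far as a gap (0.8 kcal/mol); these numbers are on the change of medium alone, not on how true the continuum model is.

With 1.0 kcal/mol, the move of this pair's gap lies within the allowance of 1.6 kcal/mol; the pair's order holds: the cyclopentyl member has the lower barrier in the gas phase and in the conductor-like model of toluene.

How often such an estimate holds was counted on some computed cases of the class; for further cases it may hold less often.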